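Notes to self, starting from the bonds that change, read off the drawing: `C/[C:7](N)=[CH:2]\C[N:3]=[C:4]=O>>C[C:7]1(N)[C:4](=O)[N:3]2C[CH:2]21`.

The reactant is one open chain. At one end sits an alkene, C7 and C2. C7 carries a methyl group and an amino group; C2 carries one hydrogen and a methylene group. That methylene links C2 to N3, the nitrogen of an isocyanate, and N3 is doubly bonded to C4, which in turn is doubly bonded to the terminal oxygen. In the product C7-C4 forms and C2-N3 forms. C7-C2 drops to a single bond, and N3-C4 drops to a single bond. C4 keeps its oxygen as a carbonyl group. The four labelled atoms end up as a four-membered lactam ring, and N3, the methylene carbon and C2 make a three-membered ring fused to it along C2-N3. At the transition state the reacting atoms form a ring of four atoms.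

How do the four bonds stand at the two ends of the path and at the saddle point?

Reactant end of the path, transition state, product end: in that order, the Wiberg orders (IAO basis, at B3LYP-D3(BJ)/def2-SVP) of the bonds that change: C7-C4 0.00, 0.63, 0.89; C2-N3 0.02, 0.35, 0.90; C7-C2 1.73, 1.14, 0.96; N3-C4 2.01, 1.35, 0.99.

Which of the two new bonds has come further at the saddle point? One joins the amino-bearing alkene carbon to the isocyanate carbon; the other joins the alkene carbon next to the methylene group to the isocyanate nitrogen, and these two atoms already share that methylene as a neighbour. On this point the calculation finds that of the bonds that form or break, C7-C4, which forms, has come furthest at the transition state, 71% of its change in bond order, and C2-N3, which forms, least, 37%. How evenly do the two run? As a single figure, the synchronicity at the transition state is 0.69: it is counted only over the bonds that form or break (C7-C4 and C2-N3), not over those that only change their order, and 1 would mean that all of them have gone through the same share of their change in bond order. What moves along the reaction coordinate itself? From the frequency analysis, the transition state has a single imaginary frequency of 606i cm-1; of the stretching of the two forming bonds in that mode C7-C4 makes up the largest share, 68%.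

Now the atoms. Where do the charges sit at the same three places?

In e, and in the order reactant end of the path, transition state, product end, the labelled atoms bear these IAO charges, at B3LYP-D3(BJ)/def2-SVP: C7 0.15, 0.07, 0.08; C2 -0.27, 0.01, -0.04; N3 -0.32, -0.37, -0.33; C4 0.49, 0.40, 0.42.

Which atom changes its charge by the greatest amount on the way up? Computed, among the labelled atoms C2 has become more positive by 0.28 e on the way to the transition state, more than any other. To place it again for later: C2 is the alkene carbon with the single hydrogen, flanked by C7 on one side and by the methylene group on the other, and it is the atom that N3 bonds to in closing the three-membered ring.

Last question: how high is the climb? For this ring closure the computed result is a 57.5 kcal/mol barrier in electronic energy above the minimum at the reactant end of the path at ωB97M-V/def2-TZVP//B3LYP-D3(BJ)/def2-SVP in the gas phase.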